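Student: In `CC#C[C@H]1[CH2:3][NH:7]1`, how does a hydrogen get from the ring carbon to the ring nitrogen, and how high is the climb?

Start with what is drawn. The reactant is a three-membered ring of two carbons and one nitrogen. One ring carbon carries a propynyl group, a triple bond capped by a methyl group. The other ring carbon is C3, which bears H3 and is bonded directly to N7. N7 has one hydrogen of its own. In the product `CC#C[C@@H]1[NH2+:7][CH-:3]1` the former H3 sits on N7, which now has two hydrogens and a formal positive charge, while C3 has a formal negative charge. Two bonds change: C3-H3 breaks and N7-H3 forms. C3, H3 and N7 make up a ring of three atoms at the transition state. The alkyne is attached to the other ring carbon, not to C3.

What would one expect from the structures alone? A forecaster reasoned that separating charge with nothing nearby to spread the negative charge on C3 should cost a great deal of energy. It reasoned that H3 would be poorly held by both atoms while it bridges them, so it expected a very high barrier. The forecaster concluded that the product should lie high above the reactant, and it therefore expected a late transition state. It thought that the stretching of the breaking bond would carry the climb, and that the new bond to nitrogen would take shape afterwards. The forecaster pictured no hidden intermediate, so the path should run in one stage.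

Now to the path itself. Two conventions are needed: the level is B3LYP-D3(BJ)/def2-SVP in the gas phase and the energies are given in electronic energy, unless something else is named; a barrier is counted from the minimum at the reactant end of the path. Also, by bond order is meant the Wiberg bond order in the IAO basis, by charge the IAO charge.

Look at H3 near the reactant end of the stretch, and ask how it stands between its two neighbours. The calculation finds that at 10% of the stretch of the path in which the bonds change the electronic energy at B3LYP-D3(BJ)/def2-SVP in the gas phase is 59.1 kcal/mol above the minimum at the reactant end of the path, with N7-H3 at 1.61 Å (bond order 0.09), C3-H3 at 1.13 Å (0.86).

Next, where is the top? The calculation places it so that the transition state comes at 54% of the stretch of the path in which the bonds change. On the position of the top, the blind forecast that the transition state would be late holds: judged by how far the bond changes have come, the transition state is late.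

The climb comes out as a barrier of 78.4 kcal/mol in electronic energy above the minimum at the reactant end of the path at B3LYP-D3(BJ)/def2-SVP in the gas phase. At this level most of that rise comes while C3-H3 is barely stretched, so the guess that the stretching of this bond would carry the climb does not hold. Single-point energies on the same geometries give a barrier of 76.3 kcal/mol in electronic energy above the minimum at the reactant end of the path at ωB97M-V/def2-TZVP//B3LYP-D3(BJ)/def2-SVP in the gas phase. On the height, the blind forecast of 65.0 kcal/mol for the barrier in electronic energy above the minimum at the reactant end of the path at B3LYP-D3(BJ)/def2-SVP in the gas phase came out 13.4 kcal/mol too low.

Now look beyond the top, again at the two distances from H3. The calculation finds that at 72% of the stretch of the path in which the bonds change the electronic energy at B3LYP-D3(BJ)/def2-SVP in the gas phase is 77.0 kcal/mol above the minimum at the reactant end of the path, with N7-H3 at 1.08 Å (bond order 0.71), C3-H3 at 1.55 Å (0.20).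

How do the two bonds share the path? For the new bond, N7-H3 reaches half of its change at 47% of the stretch of the path in which the bonds change. For the old one, C3-H3 reaches half of its change at 45% of that stretch. On the sequence, the blind forecast that C3-H3 would change before N7-H3 along the path stays open: the calculation does not settle it.

Is there any stop on the way? On the shape of the path, the forecast that the path would run in one stage holds: the path runs in one stage.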